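Which bonds have to be made and broken in `CC(C)c1cccc[c:6]1[O:2][C:7](C)=[S:5]>>CC(C)c1cccc[c:6]1[S:5][C:7](C)=[O:2]`? C6-S5 forms and C6-O2 breaks.

As drawn, from left to right, this step is a 1,3 shift of an aryl group from oxygen to sulfur in O-aryl thiono compounds.

What does the aryl group carry, and where does it start? The migrating carbon is C6, a carbon of a benzene ring, bonded to O2 in the reactant. One of the two ring neighbours of C6 bears an isopropyl group, which makes the aryl group an ortho-isopropylphenyl group.

What stands at the other end of O2? O2 links the ring to C7, and C7 bears a methyl group and a double bond to S5. S5 is terminal in the reactant, bonded to C7 alone. The molecule is neutral, with no formal charge on any atom.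

What is new in the product? S5 now bridges C6 and C7, and O2 is a terminal carbonyl oxygen on C7. C7-S5 drops to a single bond and O2-C7 rises to a double bond.

The geometries come from B3LYP-D3(BJ)/def2-SVP; the barriers, electronic energies in the gas phase, count from the reactant at its lowest located minimum. Between B3LYP/def2-SVP and B3LYP-D3(BJ)/def2-SVP this step's barrier moves by -0.5 kcal/mol: from 42.1 kcal/mol to 41.6 kcal/mol. Among the 253 steps of its class computed alike the median move is -0.2 kcal/mol; between -0.5 kcal/mol and +0.3 kcal/mol lie eight of ten: this step lies at the lower edge of that span. In the median the class hardly moves, by -0.2 kcal/mol: what matters is the allowance; the B3LYP-D3(BJ)/def2-SVP barrier of a next step computed alike is estimated from its B3LYP/def2-SVP barrier by adding the class's median, and 0.5 kcal/mol is the allowance: the sum lay that near in eight of ten or more of the steps counted. By themselves this step's two barriers differ by 0.5 kcal/mol; the sum with the median is 41.9 kcal/mol, 0.3 kcal/mol the distance left: within the allowance. The 253 steps counted include this step.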